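I start with the drawing. Here is the trifluoromethoxy member: `c1ccc([N+:5](=[CH2:1])[O-:4])cc1.FC(F)(F)OC[C:3]#[CH:7]>>FC(F)(F)OC[C:3]1=[CH:7][CH2:1][N:5](c2ccccc2)[O:4]1`. Here is the methoxymethyl member: `c1ccc([N+:5](=[CH2:1])[O-:4])cc1.COCC[C:3]#[CH:7]>>COCC[C:3]1=[CH:7][CH2:1][N:5](c2ccccc2)[O:4]1`. The nitrone is the same in both. C1 is its methylene end, N5 carries the phenyl group, and O4 is its oxygen. The alkyne end C7 carries only hydrogen. All the variation sits on the chain at C3, an atom that gains a bond. Two bonds form: C1-C7 and O4-C3. C1-N5 drops to a single bond, and C7-C3 drops to a double bond. I count the ring of the drawn product: C1, C7, C3, O4, N5. That makes five atoms.

Now the chain. In the trifluoromethoxy member, one methylene links C3 to the trifluoromethoxy group. In the methoxymethyl member, a methylene on C3 carries the methoxymethyl group. The atom next to C3 is a methylene in both. Each varied group stands beyond that atom and touches no reacting atom. That is the whole change.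

The forecaster reasoned that the nitrone would donate into the acceptor orbital of the alkyne. Anything that lowered that orbital should ease the reaction. The trifluoromethoxy group should pull strongly by induction from one saturated carbon away. The methoxy group should pull weakly from one carbon further out. The forecaster expected the lower barrier in the trifluoromethoxy member. The forecaster reasoned that the saturated carbon would damp the effect; it expected a modest gap.

Unless the sentence names something else, read every energy as electronic energy at ωB97M-V/def2-TZVP on geometries from B3LYP-D3(BJ)/def2-SVP in the gas phase and every barrier as measured from the separated molecules. On the direction: the blind forecast that the trifluoromethoxy member would have the lower barrier holds: the barrier in electronic energy above the separated molecules at ωB97M-V/def2-TZVP//B3LYP-D3(BJ)/def2-SVP in the gas phase for the methoxymethyl member, 10.5 kcal/mol, is higher than that for the trifluoromethoxy member, 6.3 kcal/mol. Now the size of the effect. The barrier in electronic energy above the separated molecules at ωB97M-V/def2-TZVP//B3LYP-D3(BJ)/def2-SVP in the gas phase of the trifluoromethoxy member lies 4.2 kcal/mol below that of the methoxymethyl member. The blind forecast of 1.5 kcal/mol for the gap by which the trifluoromethoxy member would lie below the other, both barriers taken in electronic energy above the separated molecules at ωB97M-V/def2-TZVP//B3LYP-D3(BJ)/def2-SVP in the gas phase, came out 2.7 kcal/mol too small.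

I turn to the two saddle points and look at each member in turn. Bond orders are Wiberg bond orders in the IAO basis, at B3LYP-D3(BJ)/def2-SVP. I begin at the atom that carries the chain, with O4-C3. The optimised structures have O4-C3 measuring 2.24 Å at the transition state of the trifluoromethoxy member and O4-C3 measuring 2.27 Å at the transition state of the methoxymethyl member. Next comes the other new bond, C1-C7, and how far each new bond has come. The two members are about the same in the C1-C7 distance, the share of its change in bond order that C1-C7 has made and the share of its change in bond order that O4-C3 has made, all at the transition state. I commit to that reading and move on.

Where on the path do these saddle points sit? The transition state is early in both members.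

Now the far end of the path, the ring of five atoms. The reaction energy in electronic energy between the separate, relaxed molecules of the two sides at ωB97M-V/def2-TZVP//B3LYP-D3(BJ)/def2-SVP in the gas phase for the trifluoromethoxy member, -57.1 kcal/mol, is lower than that for the methoxymethyl member, -53.6 kcal/mol.

One check remains. The barrier in electronic energy above the separated molecules at B3LYP-D3(BJ)/def2-SVP in the gas phase for the trifluoromethoxy member, 1.1 kcal/mol, is lower than that for the methoxymethyl member, 4.9 kcal/mol.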